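`COC(OC)[C@H:4]([CH2:1][CH:8]=[CH2:9])[CH:3]=[CH2:2]>>COC(OC)/[CH:4]=[CH:3]\[CH2:2][CH2:9][CH:8]=[CH2:1]`

`O=[N+]([O-])[C@H:4]([CH2:1][CH:8]=[CH2:9])[CH:3]=[CH2:2]>>O=[N+]([O-])/[CH:4]=[CH:3]\[CH2:2][CH2:9][CH:8]=[CH2:1]`

One class holds both reactions shown: taken from left to right as drawn, either one is a Cope rearrangement.

In both reactions the same six labelled carbons carry every change of bond. Left-hand side, dimethoxymethyl member and nitro member alike: one open-chain molecule, the six carbons running C2, C3, C4, C1, C8, C9, with a double bond at each end of that run, C3-C2 and C9-C8. Right-hand side: again one open-chain molecule, the six carbons now running C4, C3, C2, C9, C8, C1. New on the right is the C9-C2 bond, which forms between the two ends of the left-hand run. Gone is C1-C4, which breaks in the middle of that run. C4-C3 and C8-C1 each rise to a double bond; C9-C8 and C3-C2 each drop to a single bond.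

The one group changed: the dimethoxymethyl member carries a dimethoxymethyl group, bonded through its central carbon, and the nitro member carries a nitro group, bonded through its nitrogen. On both sides of both reactions the group sits directly on C4, an atom whose bonds change: on the left C4 is bonded to C1 and C3, on the right it is one end of the C4-C3 double bond.

For both members the reaction energy is taken between the reactant and the product, each at its lowest located minimum, right-hand side less left-hand side; neither kind of energy has structures of its own: structures and harmonic frequencies are those of B3LYP-D3(BJ)/def2-SVP; lower means further towards the negative; at 1.0 kcal/mol or less apart, two reaction energies are too close to call; the reaction energies compared come from the single level B3LYP-D3(BJ)/def2-SVP, for the gas phase; each free energy is that of ideal gases at 1 atm and 298.15 K.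

For the reaction energy in electronic energy the calculation returns 0.9 kcal/mol for the dimethoxymethyl member and 0.7 kcal/mol for the nitro member, 0.2 kcal/mol from each other: no lower member is named.

In free energy the reaction energy of the dimethoxymethyl member is -0.5 kcal/mol and that of the nitro member 1.3 kcal/mol, so that the dimethoxymethyl member lies 1.8 kcal/mol lower.

Subtracting the dimethoxymethyl member's reaction energy from the nitro member's gives the energy of a formal exchange: the nitro member's reaction forwards, the dimethoxymethyl member's backwards.

Between electronic energy and free energy the shifts in reaction energy are -1.4 kcal/mol for the dimethoxymethyl member, +0.6 kcal/mol for the nitro member; with its sign, the difference is -0.2 kcal/mol before and +1.8 kcal/mol after the change, 2.0 kcal/mol apart.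

The count for this class covers 218 pairs built from 172 reactions: the median shift of a reaction energy is 0.6 kcal/mol in size, the median change of a difference 0.7 kcal/mol; eight in ten differences change by 1.1 kcal/mol or less; of 157 pairs with a lower member in electronic energy, that member is still the lower in free energy in 135, the other one in none, and the call is too close in 22; the pairs counted for the class include this pair.

Given a further pair from this class, estimate the difference in free energy by the one in electronic energy; eight times out of ten the two lie within 1.1 kcal/mol; in 135 of the 157 ranked pairs the lower member stays the same; here the difference is no steadier than a single reaction energy, whose median shift is 0.6 kcal/mol against 0.7 kcal/mol; agreement between the two settings is counted; the accuracy of the harmonic treatment is a separate matter.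

For this pair the rule is off by 2.0 kcal/mol, a miss outside the 1.1 kcal/mol that covers eight pairs in ten; no ranking can be given in electronic energy; in free energy the dimethoxymethyl member is the lower.

How often such an estimate holds was counted on some computed cases of the class; for further cases it may hold less often.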